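In `C[CH:8]=[C:7]=O.C[CH:3]=[C:1]=O>>C[C@H:8]1[C:7](=O)[C@H:3](C)[C:1]1=O`, which bonds have to be made and broken: C8-C1 and C7-C3, and what of C8-C7 and C3-C1? The step drawn here, read from left to right, is a [2+2] cycloaddition of two ketenes to a cyclobutane-1,3-dione.

What are the two molecules? They are one and the same compound, `CC=C=O`: a carbon bearing a methyl group and a hydrogen, double-bonded to a carbon that is double-bonded to oxygen. The labels mark C8 and C7 in one molecule, C3 and C1 in the other.

What happens between them? C8-C1 forms, from the methyl-bearing carbon of one molecule to the oxygen-bearing carbon of the other, and C7-C3 forms crosswise. C8-C7 drops to a single bond, and C3-C1 drops to a single bond.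

What stands at the reacting atoms in `C[C@H:8]1[C:7](=O)[C@H:3](C)[C:1]1=O`? C8 and C3 each carry a methyl group and a hydrogen, with their configuration drawn; C7 and C1 each carry a doubly bonded oxygen.

Every structure stays as optimised in the gas phase; a solvent model changes the energy alone; barriers are heights above the separated molecules; one level serves throughout, B3LYP-D3(BJ)/def2-SVP, and the energies are electronic. For this step the calculation gives a barrier of 14.5 kcal/mol in the gas phase and of 8.6 kcal/mol in a conductor-like polarizable continuum model of acetonitrile; the shift with the change of medium is -5.9 kcal/mol. Taking the 45 counted steps of the class together, the shift of the barrier has -4.7 kcal/mol as its median and -6.5 kcal/mol to -3.3 kcal/mol as the span of eight in ten; this step, itself counted, lies within that span. For a further step that belongs to this class, the barrier in the gas phase less 4.7 kcal/mol serves as the estimate of the one in the conductor-like model of acetonitrile; that estimate has a margin of 1.8 kcal/mol, the farthest that the span runs from its median; the margin is on the shift alone, not on how true the continuum model is. For the step at hand, 14.5 kcal/mol less 4.7 kcal/mol gives 9.8 kcal/mol, beside 8.6 kcal/mol computed in the conductor-like model of acetonitrile, a distance of 1.2 kcal/mol, inside the margin; the barrier in the gas phase, left as it is, lies 5.9 kcal/mol from the value computed in the conductor-like model of acetonitrile.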